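How far along its path does the saddle point of the step `C[C:9]1=[C:8](C)[C@H:6](CC#N)[C:7]1=O>>C[C:9](/[C:8](C)=[CH:6]\CC#N)=[C:7]=O` lie, and how does that position stand among the steps of its class?

C7-C6 is the one bond that has to break, and no pair of atoms acquires a new bond. Three other bonds stay in place and change their order: C7-C9 rises to a double bond, C8-C6 rises to a double bond, and C9-C8 drops to a single bond.

The reactant, `CC1=C(C)[C@H](CC#N)C1=O`, is a four-membered carbon ring with one ketone carbonyl group and one double bond in the ring. The product, `CC(=C=O)/C(C)=C\CC#N`, is an open chain.

As drawn, from left to right, this step is an electrocyclic ring opening of a cyclobutenone to a vinylketene.

Going round the ring of the reactant, C7 is the carbonyl carbon, bonded to C6 and to C9. C9 and C8 are the two ends of the ring double bond. C6 is the saturated ring carbon, bonded to C8 and to C7, so breaking C7-C6 opens the ring between the carbonyl carbon and the saturated carbon.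

The groups on these atoms are few. C9 carries a methyl group, and C8 carries a second methyl group, so each end of the ring double bond has one methyl substituent. C6 carries one hydrogen and a cyanomethyl group, which is a methylene link with the cyano group at its far end. C6 is the stereocentre of the reactant. C7 carries the carbonyl oxygen and nothing else.

In the product, the four labelled carbons form an unbranched run in the order C7, C9, C8, C6. C7 is now the central carbon of the ketene unit, doubly bonded to its oxygen and to C9. C9 still bears its methyl group and is joined to C8 by a single bond. C8 still bears its methyl group and is doubly bonded to C6. C6 is now an alkene carbon that still bears its hydrogen and the cyanomethyl group. No hydrogen moves between atoms in this step, and the cyano group stays intact, one methylene away from C6.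

A bond's progress is the share made of its change in Wiberg bond order from end to end of the path; the energies, electronic, in the gas phase, at B3LYP-D3(BJ)/def2-SVP, count from the minimum at the reactant end of the path. This step's barrier is 30.1 kcal/mol and its reaction energy +6.9 kcal/mol. The saddle point has C7-C6 at 2.16 Å (bond order 0.38). At the saddle point the breaking bond has come 61% of its way; its class, 632 steps computed alike, has a median of 59%, with eight of ten from 56% to 63%: this step lies inside that span. Halved at the median of their reaction energies, -1.5 kcal/mol, these steps show a median of 58% at the saddle points of the half with the lower reaction energies and of 60% in the other half: in this class the bonds have come less far at the saddle points of the steps with the lower reaction energies; this step is of the half with the higher reaction energies. The 87 classes computed alike, cut in three by their median reaction energies: in the most downhill third (-107.9 kcal/mol to -31.5 kcal/mol) the classes' saddle points lie at a median of 27%, in the middle third at 39%, in the third at the uphill end (-9.5 kcal/mol to +39.7 kcal/mol) at 51%; this step's class, at -1.5 kcal/mol, is of the last third; for related steps textbooks know this direction, the more downhill the earlier the saddle point, as the Hammond postulate.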